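The question is how high the barrier of the step below lies, how long its two breaking bonds are at the transition state, and where on the path that transition state stands. The forecaster saw the structures and the bonds that change, and it saw no number of the calculation. The step as drawn is `COc1ccc(-[n:8]2[n:6][n:1][c:5](C)[n:2]2)cc1>>COc1ccc([N-:8][N+:2]#[C:5]C)cc1.[N:6]#[N:1]`. As drawn, from left to right, this step is a loss of dinitrogen from a 2-substituted tetrazole to a nitrile imine. The ring on the left has five members: four nitrogen atoms, N8, N6, N1 and N2, and one carbon, C5. N8 carries the methoxy-substituted aryl group, and C5 carries a methyl group. On the right, N8 still bears the aryl group and a formal negative charge. N2 bears a formal positive charge and is joined to C5 by a triple bond. N6 and N1 leave as dinitrogen. Two bonds must break for this, C5-N1 and N8-N6.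

The forecaster pictured the products as dinitrogen and a high-energy dipole. It reasoned that the new triple bond of dinitrogen would repay the lost stabilization of the ring only in part. It expected a moderately endothermic reaction on the electronic surface. The forecaster argued that the aryl group should conjugate with the developing lone pair on N8 and ease the transition state somewhat. The forecaster inferred its barrier from this balance. The forecaster reasoned that a step that costs energy should have its transition state toward the product side, so it expected a late transition state. Both breaking bonds should be stretched beyond their lengths in the ring. The forecaster expected C5-N1 to be the more stretched of the two because C5 would already be acquiring its triple bond to N2. The forecaster thought that N8-N6 would lag a little because the conjugation of N8 with the aryl ring would restrain it.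

Now the energies. The level is ωB97M-V/def2-TZVP//B3LYP-D3(BJ)/def2-SVP in the gas phase, the energies are given in electronic energy and a barrier is counted from the minimum at the reactant end of the path, unless something else is named. The calculation gives a barrier that comes to 47.9 kcal/mol in electronic energy above the minimum at the reactant end of the path at ωB97M-V/def2-TZVP//B3LYP-D3(BJ)/def2-SVP in the gas phase. The blind forecast of 39.0 kcal/mol for the barrier in electronic energy above the minimum at the reactant end of the path at ωB97M-V/def2-TZVP//B3LYP-D3(BJ)/def2-SVP in the gas phase turned out 8.9 kcal/mol too low. Next comes a 22.4 kcal/mol reaction energy in electronic energy between the minima at the two ends of the path at ωB97M-V/def2-TZVP//B3LYP-D3(BJ)/def2-SVP in the gas phase.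

The geometry answers the second part of the question. For the breaking carbon-nitrogen bond the optimised structures have C5-N1 at 1.36 Å at the reactant end of the path and C5-N1 at 1.78 Å at the transition state. The forecast of 2.10 Å for C5-N1 turned out 0.32 Å too long. For the breaking nitrogen-nitrogen bond the computed geometries give N8-N6 at 1.33 Å at the reactant end of the path and N8-N6 at 2.19 Å at the transition state. The forecast of 1.90 Å for N8-N6 turned out 0.29 Å too short. The saddle point has a single imaginary frequency of 436i cm-1. C5-N1 makes up 87% of the stretching of the two breaking bonds in the imaginary mode, and N8-N6 makes up 13% of the stretching of the two breaking bonds in the imaginary mode.

The third part asks how far the bonds have come. The bond orders are of Wiberg's kind, in the IAO basis and the charges are IAO charges, at B3LYP-D3(BJ)/def2-SVP. The atom that keeps the aryl group carries 0.16 e on N8 at the reactant end of the path and -0.18 e on N8 at the transition state. The two atoms of the leaving dinitrogen start with -0.11 e on N6 at the reactant end of the path and -0.22 e on N1, and they then carry -0.05 e on N6 at the transition state and -0.06 e on N1. The breaking bonds stand at C5-N1 with a bond order of 0.54 and N8-N6 with a bond order of 0.31. Within the leaving unit and the remaining chain stand N6-N1 with a bond order of 2.51 and C5-N2 with a bond order of 1.89. C5-N1 stands at 60% of its change in bond order, and N8-N6 stands at 77% of its change in bond order. The two breaking bonds have made 69% of their change in bond order on average. The optimised saddle point comes with a synchronicity of 0.88 at the transition state. Along the path the bonds change in one stage. The blind forecast that the transition state would be late holds: this is a late transition state.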